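`c1nc([C:1](C2CCNCC2)=[O:3])c[nH]1.[FeH2:4]<-1<-2(<-[P](C(C)C)(CC[NH:5]1CC[P:8]2(C(C)C)C(C)C)C(C)C)<-[C-]#[O+]`

A: On both sides of the step, the imidazole ring and the piperidine ring stay on C1, H5 stays on N5, and H4a stays on Fe4. Here is the step, an iron hydride complex meeting a ketone: `c1nc([C:1](C2CCNCC2)=[O:3])c[nH]1.[FeH2:4]<-1<-2(<-[P](C(C)C)(CC[NH:5]1CC[P:8]2(C(C)C)C(C)C)C(C)C)<-[C-]#[O+]>>[FeH+:4]<-1<-2(<-[P:8](CC[NH:5]2CC[P]1(C(C)C)C(C)C)(C(C)C)C(C)C)<-[C-]#[O+].c1nc([C@@H:1](C2CCNCC2)[O-:3])c[nH]1`.

B: The drawing shows a hydride transfer from iron to a carbonyl carbon, which gives an ion pair. The ketone carbon is C1, and its oxygen is O3.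

A: Which atoms move?

B: As drawn, C1-H4b forms while Fe4-H4b breaks. In the end drawing, C1 carries the former H4b, O3 bears a negative charge, and Fe4 bears a positive charge. OrbMol v2 (a neural network potential) produced both geometries and energies.

A: What sits on the metal?

B: The ligands of Fe4 at the start include carbon monoxide and an amine pincer with two diisopropylphosphino arms. Ethylene links join N5 to each phosphorus, P8 among them, and H4b and H4a sit on Fe4 as well.

A: The drawing leaves some questions open. Which spin state applies? How do the partners sit at the outset? How far apart are C1 and H4b at the top? Does O3 meet H5 there? What holds the partners together at the finish, and where does H4b stay?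

B: The complex was taken as a singlet throughout. At the start the two molecules form one complex. Bond lengths at the start and the end are left out, as too few were checked. Now the top. C1-H4b is 1.61 Å at the top, and at the top Fe4-H4b comes to 1.68 Å. O3···H5 comes to 1.97 Å at the top, and N5-H5 is 1.03 Å at the top. O3-C1 reads 1.25 Å at the top. Around the metal, at the top Fe4-H4a comes to 1.53 Å, and at the top Fe4-N5 measures 2.07 Å. Fe4-P8 reads 2.23 Å at the top. The step ends at an ion pair, in which O3 is held by H5 on N5, and at the end H4b still bridges to Fe4, though the drawing shows no bond.

A: OrbMol v2 was fitted to ωB97M-V/def2-TZVPD; a small network trained at this level on like steps corrected its electronic energies. Now the energies, please.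

B: Numbers mean gas-phase electronic energy, counted from the starting minimum. The path from the outset to the top passes over a 10.9 kcal/mol barrier. The barrier is counted from a single arrangement and conformer of the partners, and a lower one may exist. The step ends 8.3 kcal/mol above its start.

A: What else belongs beside these energies?

B: One barrier of the step, forward or back, lies near the error of the method. Electronic energies contain no zero-point energy, and a hydrogen moves in this step.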